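`CC(C(N)N)[C:9](C)=[O:3].[H][H]`

Bonds to sort out, by label: C9-O3, Ha-Hb, C9-Hb and O3-Ha, in `CC(C(N)N)[C:9](C)=[O:3].[H][H]>>CC(C(N)N)[CH:9](C)[OH:3]`. A carbon-hydrogen bond forms, a hydrogen-oxygen bond forms, a hydrogen-hydrogen bond breaks and a carbon-oxygen double bond becomes a single bond: this pattern the step shares with the other members of its class, steps that start from two molecules, all from a public data set, all recomputed at one level. The sorting looks at the changing bonds and at which of them share an atom, at nothing beyond in the molecules; the members hold up to 9 non-hydrogen atoms.

Two molecules start this step. One is a ketone, `C[C:9](=[O:3])C(C)C(N)N`, with eight non-hydrogen atoms: five carbons, two nitrogens and O3. The other is dihydrogen, `[H][H]`, which holds nothing but Hb and Ha, joined by a single bond. In the ketone the carbonyl carbon is C9, and O3 is bonded to C9 by a double bond and to nothing else. Neither C9 nor O3 bears a hydrogen. The two other substituents on C9 are a methyl group and a branched carbon. That branched carbon carries a methyl group of its own and a further carbon, and this further carbon bears both amino groups, two bonds away from C9.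

Now the changes. Ha-Hb breaks. C9-Hb forms at the carbonyl carbon, O3-Ha forms at the oxygen, and C9-O3 drops to a single bond. At the saddle point the reacting atoms C9, O3, Ha and Hb form a ring of four atoms. The product, `C[CH:9]([OH:3])C(C)C(N)N`, is a secondary alcohol: C9 now bears Hb, and O3 is a hydroxyl oxygen carrying Ha.

Measured from the separated molecules, the two barriers share one level, B3LYP-D3(BJ)/def2-SVP, which also gave geometries and harmonic frequencies; each gas counts as ideal, 1 atm, 298.15 K; in this class two molecules meet at the saddle point. A free energy of activation holds more than the electronic barrier: the changes in zero-point energy and thermal enthalpy, and the entropy change times minus the temperature. In electronic energy the barrier is 69.2 kcal/mol, in free energy 79.1 kcal/mol: this step's correction comes to +9.9 kcal/mol. The entropy term alone comes to +9.3 kcal/mol: at the saddle point two molecules move as one unit, and free motion has turned into vibration. Among 44 steps of this class the correction runs from +8.0 kcal/mol to +10.2 kcal/mol in four cases of five, with +8.9 kcal/mol as its median; the step told here lies inside that range. A margin of 1.3 kcal/mol around the electronic barrier plus 8.9 kcal/mol took in at least four in five of these steps: keep it for a further step. 69.2 kcal/mol plus 8.9 kcal/mol makes 78.1 kcal/mol; computed: 79.1 kcal/mol; the gap, 1.0 kcal/mol, lies inside the margin.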